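`[CH:6]#[N+:5][CH2-:2].C/[CH:9]=[CH:8]/C=O`

Look at the bonds that have to be made: C6-C8 forms and C2-C9 forms, and with these two new bonds a ring closes. Nothing is marked as breaking. The whole step reads `[CH:6]#[N+:5][CH2-:2].C/[CH:9]=[CH:8]/C=O>>C[C@@H:9]1[CH2:2][N:5]=[CH:6][C@H:8]1C=O`.

Who are the two molecules? One is `[CH:6]#[N+:5][CH2-:2]`, a chain of three heavy atoms: C6 at one end, N5 with a formal positive charge in the middle, and C2 with a formal negative charge at the other end. The other is `C/[CH:9]=[CH:8]/C=O`, where C9 bears a methyl group and C8 bears the aldehyde group. You can read the pairing straight from the labels. The C8-C9 double bond drops to a single bond, and the N5-C6 triple bond to a double bond, in the product `C[C@@H:9]1[CH2:2][N:5]=[CH:6][C@H:8]1C=O`, a five-membered ring that holds C9, C2, N5, C6 and C8. The saddle point has the aldehyde carbonyl group s-trans to the reacting C8-C9 double bond, and its geometry was optimised at B3LYP-D3(BJ)/def2-SVP in the gas phase, as were the minima on both sides.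

Now you need a convention for what comes next: energies are given in electronic energy at B3LYP-D3(BJ)/def2-SVP in the gas phase, unless something else is named, and a barrier is counted from the separated molecules.

What happens to the barrier when these same structures are handed to other levels? How large is each shift, and which way does it point? Begin with the change of basis set alone: going from B3LYP-D3(BJ)/def2-SVP to B3LYP-D3(BJ)/6-31G(d)//B3LYP-D3(BJ)/def2-SVP, in electronic energy in the gas phase, lowers the barrier, counted from the separated molecules, by 1.3 kcal/mol. Stay with that family for one step: going from B3LYP-D3(BJ)/def2-SVP to B3LYP-D3(BJ)/def2-TZVP//B3LYP-D3(BJ)/def2-SVP, in electronic energy in the gas phase, raises the barrier, counted from the separated molecules, by 1.5 kcal/mol. Next on your list, going from B3LYP-D3(BJ)/def2-SVP to PBE0-D3(BJ)/def2-TZVP//B3LYP-D3(BJ)/def2-SVP, in electronic energy in the gas phase, moves the barrier, counted from the separated molecules, by 0.1 kcal/mol, which counts as about the same. Then, going from B3LYP-D3(BJ)/def2-SVP to M06-2X/6-311+G(d,p)//B3LYP-D3(BJ)/def2-SVP, in electronic energy in the gas phase, raises the barrier, counted from the separated molecules, by 1.1 kcal/mol. And for the remaining one, going from B3LYP-D3(BJ)/def2-SVP to ωB97X-D/6-311+G(d,p)//B3LYP-D3(BJ)/def2-SVP, in electronic energy in the gas phase, raises the barrier, counted from the separated molecules, by 2.4 kcal/mol.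

How high, then, is the barrier itself? Start at the geometry's own level, where the calculation finds a 3.0 kcal/mol barrier in electronic energy above the separated molecules at B3LYP-D3(BJ)/def2-SVP in the gas phase. The single point that comes next yields a 1.7 kcal/mol barrier in electronic energy above the separated molecules at B3LYP-D3(BJ)/6-31G(d)//B3LYP-D3(BJ)/def2-SVP in the gas phase. After it you have a 4.5 kcal/mol barrier in electronic energy above the separated molecules at B3LYP-D3(BJ)/def2-TZVP//B3LYP-D3(BJ)/def2-SVP in the gas phase. Then comes a 2.9 kcal/mol barrier in electronic energy above the separated molecules at PBE0-D3(BJ)/def2-TZVP//B3LYP-D3(BJ)/def2-SVP in the gas phase. The next entry is a 4.1 kcal/mol barrier in electronic energy above the separated molecules at M06-2X/6-311+G(d,p)//B3LYP-D3(BJ)/def2-SVP in the gas phase. Your list closes with a 5.4 kcal/mol barrier in electronic energy above the separated molecules at ωB97X-D/6-311+G(d,p)//B3LYP-D3(BJ)/def2-SVP in the gas phase.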